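`O=[C:1]1[CH2:8][C@@:7](c2ccccc2Cl)(C(F)(F)F)[O:2]1`

A: Start with the reactant as drawn. It is a beta-lactone, with a ring of four atoms. C1 carries the exocyclic carbonyl oxygen and is bonded to O2 and to the methylene carbon C8. C7 stands between C8 and O2, and it bears two groups: a trifluoromethyl group and a chlorophenyl ring with its chlorine next to the point of attachment.

B: Write out the step.

A: The step as drawn is `O=[C:1]1[CH2:8][C@@:7](c2ccccc2Cl)(C(F)(F)F)[O:2]1>>O=[C:1]=[CH2:8].FC(F)(F)[C:7](c1ccccc1Cl)=[O:2]`.

B: Which bonds are involved?

A: C8-C7 breaks and O2-C1 breaks. C8-C1 rises to a double bond, and C7-O2 rises to a double bond. The two fragments are the ketene `C=C=O` and the carbonyl compound `O=C(c1ccccc1Cl)C(F)(F)F`.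

A: The step drawn here, read from left to right, is a [2+2] cycloreversion of a beta-lactone to a ketene and a carbonyl compound.

B: What would one expect from the structures alone, with no number at hand?

A: The forecaster reasoned that the step would pass through one transition state with no intermediate on the way. It reasoned that C8-C7 would break first and that O2-C1 would follow on the same downhill slope.

B: What was the argument for that sequence?

A: The forecaster argued that a lengthening C8-C7 would leave C7 oxocarbenium-like with help from the lone pairs of O2 and the aryl ring. The negative charge at C8 would spread onto the carbonyl at C1 as an enolate. Breaking O2-C1 first would pair an acylium at C1 with an alkoxide at C7, and the forecaster judged that acylium a poor partner.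

B: And the place of the transition state on the path?

A: The forecaster reasoned that turning a bonded ring into two fragments would be clearly uphill, so the transition state should be late.

B: What about the cost of the step?

A: The forecaster reasoned that breaking a strong carbon-carbon sigma bond would cost a great deal with only partial compensation from the developing pi systems. The trifluoromethyl group on C7 should also hold back the cationic character that this cleavage would need.

B: Then let us walk the path. What do the energies and bond orders refer to?

A: Energies are given in electronic energy at B3LYP-D3(BJ)/def2-SVP in the gas phase, unless something else is named, and a barrier is counted from the minimum at the reactant end of the path. The bond orders are of Wiberg's kind, in the IAO basis.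

B: What should we look at first?

A: The two ring bonds that must break, C8-C7 and O2-C1. At 2% of the stretch of the path in which the bonds change the electronic energy at B3LYP-D3(BJ)/def2-SVP in the gas phase is 19.5 kcal/mol above the minimum at the reactant end of the path, with C8-C7 at 1.61 Å (bond order 0.94), O2-C1 at 1.41 Å (0.94).

B: Where along that stretch is the saddle point?

A: The transition state lies at 60% of the stretch of the path in which the bonds change. On its position, the blind forecast that the transition state would be late holds: judged by how far the bond changes have come, the transition state is late.

B: How high is it?

A: The calculation gives a barrier of 56.6 kcal/mol in electronic energy above the minimum at the reactant end of the path at B3LYP-D3(BJ)/def2-SVP in the gas phase. Beside it stands a barrier of 62.1 kcal/mol in electronic energy above the minimum at the reactant end of the path at ωB97M-V/def2-TZVP//B3LYP-D3(BJ)/def2-SVP in the gas phase. The blind forecast of 44.0 kcal/mol for the barrier in electronic energy above the minimum at the reactant end of the path at B3LYP-D3(BJ)/def2-SVP in the gas phase was 12.6 kcal/mol too low.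

B: Is there any minimum between the two ends of the path?

A: The blind forecast that the path would run in one stage holds: the path has a single stage.

B: And the two breaking bonds, do they move together or one after the other?

A: At the transition state, C8-C7 and O2-C1 are about equally far along. C8-C7 reaches half of its change at 51% of the stretch of the path in which the bonds change, and O2-C1 reaches half of its change at 53% of that stretch. For the sequence itself, the blind forecast that C8-C7 would change before O2-C1 along the path stays open: the calculation does not settle it.

B: What is left to see past the saddle point?

A: Take the same two ring bonds once more. At 74% of the stretch of the path in which the bonds change the electronic energy at B3LYP-D3(BJ)/def2-SVP in the gas phase is 53.4 kcal/mol above the minimum at the reactant end of the path, with C8-C7 at 2.35 Å (bond order 0.18), O2-C1 at 1.99 Å (0.22). The point at 74% of that stretch is not the path's end: its energy stands 23.0 kcal/mol above the minimum at the product end of the path. The step has a 30.4 kcal/mol reaction energy in electronic energy between the minima at the two ends of the path at B3LYP-D3(BJ)/def2-SVP in the gas phase.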